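The bonds to be made and broken are read from the reaction as drawn, `Fc1cccc([C:1]#[N+:7][S-:9])c1.CS[CH:6]=[CH2:4]>>CS[C@@H:6]1[S:9][N:7]=[C:1](c2cccc(F)c2)[CH2:4]1`: C1-C4 and S9-C6 are new on the product side, and no pair of atoms bonded on the left stands apart on the right. The step drawn here, read from left to right, is a 1,3-dipolar cycloaddition of a nitrile sulfide to an alkene. The nitrile sulfide on the left is built on a chain of three atoms, with C1 triple-bonded to N7, a formal positive charge on N7 and a formal negative charge on the terminal S9. C1 carries a phenyl ring with a fluorine meta to the point of attachment. The alkene is methyl vinyl sulfide, in which C4 and C6 share a double bond; C4 is a methylene end, and C6 carries one hydrogen and the sulfur of a methylthio group. The product is one neutral molecule built on a five-membered ring that holds one nitrogen, one sulfur and three carbons. In it, C4-C6 drops to a single bond, and C1-N7, triple on the left, is drawn double. The formal charges on N7 and S9 are gone. C6 now bears two sulfur atoms, S9 and that of the methylthio group, and is drawn as a stereocentre of one defined configuration. The energies are electronic, in the gas phase; each reaction energy is taken between the separate, relaxed molecules of the two sides; both levels are run on one set of geometries, from B3LYP-D3(BJ)/def2-SVP. For this step the calculation gives a reaction energy of -36.6 kcal/mol at B3LYP/def2-SVP and of -47.3 kcal/mol at B3LYP-D3(BJ)/def2-SVP, a shift of -10.7 kcal/mol. Among the 792 steps counted for this class, shifts run from -11.9 kcal/mol to -8.1 kcal/mol in eight cases of ten, with a median of -10.1 kcal/mol; this step is among those counted and lies inside that span. For a further step in this class, the reaction energy at B3LYP-D3(BJ)/def2-SVP is estimated as the one at B3LYP/def2-SVP less 10.1 kcal/mol, usually to within 2.0 kcal/mol (how far that span reaches from its median); the margin tells how well the one level can stand in for the other in this class, not how accurate either is. On this step: -36.6 kcal/mol less 10.1 kcal/mol gives -46.7 kcal/mol; the calculation at B3LYP-D3(BJ)/def2-SVP has -47.3 kcal/mol, 0.6 kcal/mol away, inside the margin.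

How often such an estimate holds was counted on some computed cases of the class; for further cases it may hold less often.

B3LYP-D3(BJ)/def2-SVP puts this step's reaction energy too high: on the same geometries ωB97M-V/def2-TZVP gives -54.3 kcal/mol.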